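`C[C:7]#[N+:5][O-:8].CO[C:1]1=[CH:6]CCC1=O>>CO[C@@:1]12C(=O)CC[C@@H:6]1[C:7](C)=[N:5][O:8]2`

`C[C:7]#[N+:5][O-:8].O=C1CC[CH:6]=[C:1]1Br>>C[C:7]1=[N:5][O:8][C@@:1]2(Br)C(=O)CC[C@@H:6]12`

Read from left to right, both reactions drawn here are of one class: each is a 1,3-dipolar cycloaddition of a nitrile oxide to an alkene.

The one change between the two structures is the group on C1: the methoxy member has a methoxy group there, and the bromo member has a bromine atom. Everything else in the two drawings is shared. The nitrile oxide is the same in both: C7 carries a methyl group and is triply bonded to N5, which bears a formal positive charge and is joined to O8, which bears a formal negative charge. The alkene is a cyclopentenone, a five-membered ring that holds a ketone, two methylene groups and the double bond C1-C6; C1 is bonded to the ketone carbon, and C6 carries one hydrogen. In both reactions two bonds form, C7-C6 and O8-C1. C6-C1 drops to a single bond, C7-N5 drops to a double bond, and no bond breaks as drawn. The varied group sits directly on C1, an atom that gains a bond, and it stays there. Each product holds a five-membered ring of C7, N5, O8, C1 and C6, fused along C1-C6 to a cyclopentanone ring. In that product C1 is bonded to O8, C6, the ketone carbon and the varied group.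

No lower barrier is named where the two lie within 1.0 kcal/mol; one set of geometries, from B3LYP-D3(BJ)/def2-SVP, serves both kinds of energy, and the harmonic frequencies come from there too; the level and the medium stay the same throughout: B3LYP-D3(BJ)/def2-SVP, in the gas phase; the zero of both barriers is the separated molecules; 298.15 K and 1 atm, ideal gas, are the conditions of the free energies; at the saddle point the two molecules move as one: of two molecules' translation and rotation only one molecule's is left, and the free energy counts that loss where the electronic energy does not.

In electronic energy the barrier is 5.4 kcal/mol for the methoxy member and 9.4 kcal/mol for the bromo member; the gap is 4.0 kcal/mol, and the lower barrier is the methoxy member's.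

In free energy the calculation gives 18.3 kcal/mol for the methoxy member and 22.4 kcal/mol for the bromo member; the methoxy member's is the lower by 4.1 kcal/mol.

Between electronic energy and free energy the two barriers move by +12.9 kcal/mol (the methoxy member) and +13.0 kcal/mol (the bromo member); with its sign, as the bromo member's barrier less the methoxy member's, the gap reads +4.0 kcal/mol and then +4.1 kcal/mol: a move of 0.1 kcal/mol.

With 781 pairs of 884 reactions of this class counted, a single barrier moves by a median of 13.0 kcal/mol, the gap of a pair by a median of 0.4 kcal/mol, signs left aside; eight of ten gaps keep within 0.8 kcal/mol; of the 445 pairs whose gap is called in electronic energy, the order is kept in free energy by 367, turned round by none and too close to call for 78; the count holds this pair too.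

Should a further pair of this class come up, the gap in electronic energy stands for the gap in free energy, give or take 0.8 kcal/mol in eight cases of ten; the barriers themselves move at least twice as far: 13.0 kcal/mol in the median against 0.4 kcal/mol; the 0.8 kcal/mol comes from the spread of the gaps' moves and holds nothing of the error of the harmonic treatment.

Here the gap moves by 0.1 kcal/mol and so lies within the 0.8 kcal/mol that eight of ten keep; and the order stands: the lower barrier is the methoxy member's in electronic energy and in free energy.

How often such an estimate holds was counted on some computed cases of the class; for further cases it may hold less often.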